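Start at the reactant end of the path, with every bond still as drawn: `c1csc([C:6]#[N+:2][O-:9])c1.CC(C)N(C)[C:1]#[N:3]>>CC(C)N(C)[c:1]1[o:9][n:2][c:6](-c2cccs2)[n:3]1`. On the left stands `c1csc([C:6]#[N+:2][O-:9])c1`, a thiophene ring that carries a chain of three atoms, C6, N2 and O9. C6 sits on the ring and is triple-bonded to N2, N2 carries a formal positive charge, and O9 at the end of the chain carries a formal negative charge. On the right stands `CC(C)N(C)[C:1]#[N:3]`. Its cyano group is C1 triple-bonded to N3, and C1 is also bonded to a nitrogen that holds one methyl group and one isopropyl group. The step drawn here, read from left to right, is a 1,3-dipolar cycloaddition of a nitrile oxide to a cyano group.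

The drawing says what has to happen. Two bonds form, C6-N3 and O9-C1. The two partners then share one new five-membered ring, in `CC(C)N(C)[c:1]1[o:9][n:2][c:6](-c2cccs2)[n:3]1`. Read round that ring, the atoms run C1, O9, N2, C6, N3, with the thiophene still on C6 and the nitrogen with its methyl and isopropyl groups still on C1. C6-N2 and N3-C1 are triple bonds on the left of the arrow and ring bonds on the right.

What the drawing leaves open is where on the path the transition state lies, how high it stands, and whether the two new bonds change together or one after the other. For all that comes, unless the sentence names something else, read every energy as electronic energy at B3LYP-D3(BJ)/def2-SVP in the gas phase and every barrier as measured from the complex of the two partners. Also, by bond order is meant the Wiberg bond order in the IAO basis.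

The atoms to watch on the climb are C6 and N3 on one side, O9 and C1 on the other: 26% of the way along the stretch of the path in which the bonds change, the electronic energy at B3LYP-D3(BJ)/def2-SVP in the gas phase lies 19.8 kcal/mol above the complex of the two partners; C6-N3 measures 2.03 Å (bond order 0.30), O9-C1 measures 2.40 Å (0.16).

Where does the transition state lie? 27% of the stretch of the path in which the bonds change lies before the transition state. And how high does it stand? The calculation gives a 19.9 kcal/mol barrier in electronic energy above the complex of the two partners at B3LYP-D3(BJ)/def2-SVP in the gas phase. Next to that stands a 20.6 kcal/mol barrier in electronic energy above the complex of the two partners at ωB97M-V/def2-TZVP//B3LYP-D3(BJ)/def2-SVP in the gas phase. How far have the two forming bonds come there on average? At the transition state the two forming bonds stand, on average, at 21% of their change in bond order; under 40% counts as early and over 60% as late, so it is early; the per cent of the stretch measures something else, the place on the way.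

Do C6-N3 and O9-C1 change together, or one after the other? Along the path C6-N3 changes before O9-C1. C6-N3 is half changed at 42% of the stretch of the path in which the bonds change, and O9-C1 is half changed at 66% of that stretch. The path runs in one stage.

Then the same atoms again, C6 and N3, O9 and C1: 98% of the way along the stretch of the path in which the bonds change, the electronic energy at B3LYP-D3(BJ)/def2-SVP in the gas phase lies 36.1 kcal/mol below the complex of the two partners; C6-N3 measures 1.41 Å (bond order 1.17), O9-C1 measures 1.47 Å (1.00). At 98% of that stretch the path is not yet at its end: the energy there lies 14.8 kcal/mol above the minimum at the product end of the path. The whole step has a reaction energy that comes to -50.9 kcal/mol in electronic energy between the minima at the two ends of the path at B3LYP-D3(BJ)/def2-SVP in the gas phase.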